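The bonds to be made and broken can be read from the labels of the reaction as drawn: `CC(=O)[C:9]#[N+:7][S-:5].O=S(=O)(c1ccc(Cl)cc1)[C:4]#[N:1]>>CC(=O)[c:9]1[n:7][s:5][c:4](S(=O)(=O)c2ccc(Cl)cc2)[n:1]1`. The step drawn here, read from left to right, is a 1,3-dipolar cycloaddition of a nitrile sulfide to a cyano group.

Two bonds are new on the product side: C9-N1 joins the carbon end of the nitrile sulfide to the nitrogen of the cyano group, and S5-C4 joins its sulfur end to the cyano carbon. No pair of atoms bonded on the reactant side comes apart. Two triple bonds are gone, however: C9-N7 and N1-C4 are each triple in a reactant and double in a Kekulé drawing of the product. The nitrile sulfide is a three-atom unit of C9, N7 and S5, with a formal plus charge on N7 and a formal minus charge on the terminal atom S5. An acetyl group stands on C9, attached through its carbonyl carbon. The partner is a sulfonyl cyanide, in which N1 is the terminal atom and C4 is attached to the sulfonyl sulfur. That sulfur bears two oxygens and a para-chlorophenyl ring. The product is a single molecule with no formal charges, built on a five-membered ring of two carbons, two nitrogens and one sulfur. Its ring atoms run C9, N7, S5, C4, N1, and N1 closes back on C9.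

The level is B3LYP-D3(BJ)/def2-SVP in the gas phase, for geometries and harmonic frequencies too; a reaction energy here is the product side's energy less the reactant side's, taken between the separate, relaxed molecules of the two sides; the class is one in which two molecules become one. This step's reaction energy is -62.1 kcal/mol in electronic energy and -58.6 kcal/mol with zero-point energy: a correction of +3.5 kcal/mol. The correction is a change in zero-point energy, the energy that every vibration keeps even at absolute zero: one molecule made from two has more vibrations than the two had together. Class aside, over 22,029 computed steps in which two molecules become one, none larger than 28 non-hydrogen atoms, the corrections have their median at +4.5 kcal/mol; +3.4 kcal/mol to +5.6 kcal/mol holds four in five; without a class to go by, the estimate is the electronic reaction energy plus 4.5 kcal/mol, give or take 1.1 kcal/mol. That margin comes from the classes counted, most of them cycloadditions, and holds less often outside them. For the 61 steps counted in this class alone the correction has a median of +3.7 kcal/mol and spans +3.4 kcal/mol to +4.9 kcal/mol in four cases of five; this step's own correction lies inside that range. The class's rule gives a further step's reaction energy with zero-point energy as its electronic reaction energy plus 3.7 kcal/mol, give or take 1.2 kcal/mol, that range's farthest reach from its median; what the margin covers is the correction's spread, not the error of a reaction energy. Here the rule by the count of molecules yields -57.6 kcal/mol and the calculation -58.6 kcal/mol: a gap of 1.0 kcal/mol, inside that rule's margin of 1.1 kcal/mol. The class's rule on this step: -62.1 kcal/mol plus 3.7 kcal/mol gives -58.4 kcal/mol, 0.2 kcal/mol from the computed -58.6 kcal/mol, inside the class's margin of 1.2 kcal/mol; here the class's rule comes nearer.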